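`CC[n:4]1[n:7][c:2](-c2cccc(Cl)c2)[o:5][c:1]1=O`

An ethyl group sits on N4, a meta-chlorophenyl group sits on C2, and an exocyclic carbonyl oxygen sits on C1, the three atoms of the ring that carry anything beyond their ring bonds; the reaction as drawn is `CC[n:4]1[n:7][c:2](-c2cccc(Cl)c2)[o:5][c:1]1=O>>CC[N-:4][N+:7]#[C:2]c1cccc(Cl)c1.O=[C:1]=[O:5]`. The step drawn here, read from left to right, is a loss of carbon dioxide from a 1,3,4-oxadiazol-2(3H)-one to a nitrile imine. The reactant `CC[n:4]1[n:7][c:2](-c2cccc(Cl)c2)[o:5][c:1]1=O` is a five-membered heterocycle with two adjacent ring nitrogens and one ring oxygen. In it the carbonyl carbon C1 stands between N4 and the ring oxygen O5, and O5 is bonded on its other side to C2. C2 in turn is drawn with a double bond to N7, which carries no substituent and is bonded to N4. Two ring bonds break, C2-O5 and N4-C1. These two cuts lie on opposite sides of the ring and divide it into two parts: N4, N7 and C2 with their substituents on one side, and O5 and C1 with the carbonyl oxygen on the other. One reactant molecule gives two product molecules. The part holding C1 is `O=[C:1]=[O:5]`. There C1-O5 rises to a double bond, and C1 bears two double bonds to oxygen and no bond to nitrogen. The part holding N4 is the open chain `CC[N-:4][N+:7]#[C:2]c1cccc(Cl)c1`. In it C2-N7 rises to a triple bond, and C2 bears that triple bond and the aryl group, with no bond left to oxygen. N7 bears a formal positive charge, and N4, bonded now to N7 and the ethyl group alone, bears a formal negative charge. In this class one molecule passes through the saddle point; level, geometries and harmonic frequencies: B3LYP-D3(BJ)/def2-SVP; an ideal gas, 298.15 K, 1 atm; barriers count from the reactant at its lowest located minimum. A Gibbs free energy of activation adds to the electronic barrier the changes in zero-point energy, thermal enthalpy and, times minus the temperature, entropy. The electronic barrier of this step, 55.1 kcal/mol, becomes 50.8 kcal/mol in free energy: the correction amounts to -4.3 kcal/mol. By itself the entropy term is -1.9 kcal/mol: on one molecule's way to the saddle point, translation and nearly all rotation stay as they were. In the 92 steps counted for this class the median correction is -5.0 kcal/mol, four in five from -5.7 kcal/mol to -4.2 kcal/mol; this step's correction lies inside that range. With only the electronic barrier of a further step in hand: take off 5.0 kcal/mol, keep 0.8 kcal/mol as margin; at least four of five counted steps lay inside. Here: 50.1 kcal/mol with the median correction, 50.8 kcal/mol by the calculation: 0.7 kcal/mol apart, inside the margin.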